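How high does the barrier lie? I turn to the drawing.

`c1cc[cH:7][c:5]([C:3]([NH:1][c:6]2n3nc(nc3nc(N)n2)-c2occc2)=[O:2])c1`

The moving part is C3-N1. No bond forms or breaks: this is a rotation about the carbon-nitrogen bond of an N-aryl amide. C3 carries O2 and, through C5, a phenyl ring. N1 carries H1 and joins C6 of a fused ring system that bears an amino group and a furan ring. The neural network potential OrbMol v2 produced the geometries and energies. Here is the blind forecast.

The forecaster took C3-N1 as the moving bond and read the start as the usual extended secondary amide, with the end the less favoured form. The barrier, in that thinking, was set by how much donation from the N1 lone pair into the carbonyl was lost at a perpendicular saddle point. The forecaster judged the electron-poor fused rings to draw on that lone pair already, leaving C3-N1 with less double-bond character at the start, and to take it up fully through C6 once the bond had turned. The amino group was seen as offsetting this only weakly, and the phenyl on C3 as competing for the carbonyl and weakening the donation a little further. Both ring nitrogens flanking C6 were mistakenly thought to press on O2 with lone-pair repulsion at the start, lifting that minimum slightly; only one of them could, as the ring-fusion nitrogen has no in-plane lone pair. From all this the forecaster settled on a barrier well below that of a simple alkyl amide, and on a C3-N1 bond at the saddle that had become almost single, running to a somewhat pyramidal nitrogen.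

Now I read the calculation. The potential stands in for ωB97M-V in def2-TZVPD. I begin with the two ends. The side of O2 is held by C6 in the starting form and by H1 in the final form. The zero is the first minimum, in gas-phase electronic energy, except where stated. End minus start comes to 0.5 kcal/mol in electronic energy, and the two count as level. In free energy at 298 K the end lies at 0.3 kcal/mol against the start. Then I climb and find a saddle point 6.4 kcal/mol above the start in electronic energy and 6.5 kcal/mol as the free energy of activation at 298 K (Grimme's treatment of low modes). A single initial conformer stands behind the barrier. The torsion angle O2-C3-N1-H1 moves from about 165° through 85° at the top of the barrier to about 15°. The torsion O2-C3-N1-C6 moves from about -5° in the starting form to -72° at the top of the barrier and to about -145° in the final form. Just one of the two paths over the top was computed. Now I check the bond I began with. C3-N1 reads 1.46 Å at the top of the barrier, against 1.40 Å in the starting form and 1.41 Å in the final form. The forecast of 1.45 Å for the axis at the saddle point lay 0.01 Å too short. The total of the bond angles around N1 moves from 360° through about 355° at the top of the barrier to 357°. C3-O2 moves from 1.20 Å in the starting form to 1.20 Å at the top of the barrier and to 1.21 Å in the final form. C3-C5 turns as well on the way. The departure from flat about C3-C5 is about 20° in the starting form, about 5° at the top of the barrier and about 35° in the final form. C3-C5 passes from 1.50 Å in the starting form to 1.48 Å at the top of the barrier and to 1.49 Å in the final form. Last, I return to my opening question. The guess of 13.0 kcal/mol for the barrier in electronic energy ended up 6.6 kcal/mol too high.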